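Look at the board with me, and start with the groups that sit on and next to the reacting atoms: `COC(OC)[C:5](=O)[O:2]/[CH:7]=[CH:1]\[CH:6]=[N:8]\C>>COC(OC)[C:5](=O)[N:8](C)/[CH:6]=[CH:1]\[CH:7]=[O:2]`. The step drawn here, read from left to right, is a 1,5-shift of an acyl group from oxygen to nitrogen.

On the left you have one open-chain molecule, an enol ester at one end and an imine at the other. What sits at C5? It is a carbonyl carbon, and it carries a dimethoxymethyl group as well as O2, the ester oxygen that ties it to the alkene carbon C7. And what sits at N8? A methyl group, and N8 has a double bond to C6. How many carbons lie between O2 and N8? Three: C7, C1 and C6. On the right you have one open-chain molecule too, with an amide at one end and an aldehyde at the other. Which bond is new on the product side? N8-C5 forms. Which bond is gone? O2-C5 breaks. What happens along the chain? C7-O2 rises to a double bond, and C1-C7 drops to a single bond. C6-C1 rises to a double bond, and N8-C6 drops to a single bond. What has become of the two end atoms? O2, the ester oxygen on the left, is the aldehyde oxygen on the right, and N8, the imine nitrogen on the left, is the amide nitrogen on the right. Neither side carries a formal charge.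

Geometries, harmonic frequencies and energies are all computed at B3LYP-D3(BJ)/def2-SVP in the gas phase; both reaction energies are taken between the reactant and the product, each at its lowest located minimum, the reactant side's energy being taken off the product side's; throughout this class one molecule becomes another. This step has an electronic reaction energy of -12.1 kcal/mol; with zero-point energy it stands at -11.1 kcal/mol: a correction of +1.0 kcal/mol. Zero-point energy is what vibrations hold even at absolute zero; no molecule is gained or lost here, so the correction reflects stiffer or softer vibrations, not more or fewer of them. Whatever the class, over 14,077 computed steps in which one molecule becomes another, the largest with 26 non-hydrogen atoms, the median correction is 0.0 kcal/mol, four in five from -0.9 kcal/mol to +1.8 kcal/mol; for a step whose class is not counted, that gives: the electronic reaction energy as it stands, margin 1.8 kcal/mol. The 156 steps counted for this class have their median correction at +0.8 kcal/mol, and four in five of the corrections lie between +0.3 kcal/mol and +1.3 kcal/mol; the step told here stands inside that range. The class's rule gives a further step's reaction energy with zero-point energy as its electronic reaction energy plus 0.8 kcal/mol, give or take 0.5 kcal/mol (how far that range reaches from its median); both margins are on the correction between the two kinds of energy, neither on the level's own error. Worked on this step, the rule by the count of molecules keeps -12.1 kcal/mol; computed: -11.1 kcal/mol; 1.0 kcal/mol apart, inside the count's margin of 1.8 kcal/mol. The class's rule on this step: -12.1 kcal/mol plus 0.8 kcal/mol gives -11.3 kcal/mol, 0.2 kcal/mol from the computed -11.1 kcal/mol, inside the class's margin of 0.5 kcal/mol; the nearer estimate is the class's.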